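`O=[CH:8][NH:2]N[CH:5]=[O:1]`

A: Begin with the ring in which the bonds change. At the saddle point the reacting atoms N2, C8, O1 and C5 form a ring of four atoms.

B: Show me the structures, then walk me round that ring.

A: The reactant is `O=[CH:8][NH:2]N[CH:5]=[O:1]`, the product `O=[CH:8][O:1][CH:5]1N[NH:2]1`. Two formyl groups hang on the two nitrogen atoms of the reactant. N2 carries the formyl carbon C8. The other nitrogen carries C5, which is double-bonded to O1.

B: And what must happen?

A: N2-C8 breaks, and C8-O1 forms, so the formyl group passes from nitrogen to oxygen. N2-C5 forms. C5 is already joined to the other nitrogen, so the product holds a ring of three atoms. C5-O1 drops to a single bond. All of this belongs to the same step.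

B: Where do the geometries come from?

A: The saddle point and the minima on both sides of it were optimised at B3LYP-D3(BJ)/def2-SVP. Every other level is a single point on those geometries.

B: Then state the convention for the energies.

A: Here what follows is electronic energy at B3LYP-D3(BJ)/def2-SVP in the gas phase wherever nothing else is named, with each barrier counted from the minimum at the reactant end of the path.

B: How high is the barrier, and how much does the number move when the level changes? Take the dispersion term, then the other levels one after another.

A: For the dispersion term, at B3LYP-D3(BJ)/def2-SVP, in electronic energy, the D3(BJ) dispersion term moves the barrier, counted from the minimum at the reactant end of the path, by 0.4 kcal/mol, which counts as about the same.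

B: What does going to the next level do?

A: According to the calculation, in electronic energy in the gas phase, the change from B3LYP-D3(BJ)/def2-SVP to M06-2X/def2-TZVP//B3LYP-D3(BJ)/def2-SVP lowers the barrier, counted from the minimum at the reactant end of the path, by 6.5 kcal/mol.

B: And the remaining level?

A: There the calculation finds that in electronic energy in the gas phase, the change from B3LYP-D3(BJ)/def2-SVP to ωB97M-V/def2-TZVP//B3LYP-D3(BJ)/def2-SVP lowers the barrier, counted from the minimum at the reactant end of the path, by 5.8 kcal/mol.

B: Now the barriers themselves.

A: The calculation gives this result: the barrier in electronic energy above the minimum at the reactant end of the path in the gas phase, always with the saddle point and the minima on both sides as optimised at B3LYP-D3(BJ)/def2-SVP, comes to 73.6 kcal/mol at B3LYP-D3(BJ)/def2-SVP, 74.1 kcal/mol at B3LYP/def2-SVP, 67.2 kcal/mol at M06-2X/def2-TZVP and 67.8 kcal/mol at ωB97M-V/def2-TZVP.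

B: What about the reaction energy of the step? Start with the geometry's own level.

A: The calculation gives a reaction energy in electronic energy between the minima at the two ends of the path at B3LYP-D3(BJ)/def2-SVP in the gas phase that comes to 38.6 kcal/mol.

B: With the dispersion term left out?

A: That gives a reaction energy in electronic energy between the minima at the two ends of the path at B3LYP/def2-SVP//B3LYP-D3(BJ)/def2-SVP in the gas phase that comes to 38.6 kcal/mol.

B: The two other levels?

A: For the one, the calculation gives a reaction energy in electronic energy between the minima at the two ends of the path at M06-2X/def2-TZVP//B3LYP-D3(BJ)/def2-SVP in the gas phase that comes to 30.4 kcal/mol.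

B: And the other?

A: It gives a reaction energy in electronic energy between the minima at the two ends of the path at ωB97M-V/def2-TZVP//B3LYP-D3(BJ)/def2-SVP in the gas phase that comes to 32.7 kcal/mol.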